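I start with the drawing. `CC[C:6]1=[CH:9][CH2:1]O[CH2:3]1` is a five-membered ring holding one oxygen. C1 and C3 are both bonded to that oxygen. C3 is also bonded to C6, which carries the ethyl group. C1 is also bonded to C9, and C6 and C9 share the ring's double bond. H1 sits on C1 and H3 sits on C3. H1-C1 and C3-H3 break, and H1-H3 forms. C1-C9 and C6-C3 gain double-bond character, and C9-C6 drops to a single bond. The products are `CCc1ccoc1` and `[H][H]`.

As drawn, from left to right, this step is a loss of dihydrogen from a five-membered ring (a 1,4-elimination across the ring).

The forecaster reasoned that H1 and H3 must be brought close together. It reasoned that H1-C1 and C3-H3 would be largely broken before H1-H3 was fully formed. The ring oxygen was thought to weaken those two bonds slightly. The forecaster judged that the ethyl group would change little. For the energy between the two sides, the forecaster argued that losing H1-C1 and C3-H3 would be costly even with H1-H3 and a new carbon-carbon pi bond in return. It expected the stabilisation of the finished ring to offset that cost in part, and it reasoned that the step would stay uphill in electronic energy.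

Now I need energies. What follows is electronic energy at ωB97M-V/def2-TZVP on geometries from B3LYP-D3(BJ)/def2-SVP in the gas phase wherever nothing else is named, with each barrier counted from the reactant at its lowest located minimum. The height of the saddle point comes out as a 54.8 kcal/mol barrier in electronic energy above the reactant at its lowest located minimum at ωB97M-V/def2-TZVP//B3LYP-D3(BJ)/def2-SVP in the gas phase. On that height, the blind forecast of 50.0 kcal/mol for the barrier in electronic energy above the reactant at its lowest located minimum at ωB97M-V/def2-TZVP//B3LYP-D3(BJ)/def2-SVP in the gas phase came out 4.8 kcal/mol too low. The product side of the step stands at a 15.3 kcal/mol reaction energy in electronic energy between the separate, relaxed molecules of the two sides at ωB97M-V/def2-TZVP//B3LYP-D3(BJ)/def2-SVP in the gas phase. The blind forecast of 12.0 kcal/mol for the reaction energy in electronic energy between the separate, relaxed molecules of the two sides at ωB97M-V/def2-TZVP//B3LYP-D3(BJ)/def2-SVP in the gas phase came out 3.3 kcal/mol too low.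

I keep the saddle point and change the kind of energy. With zero-point energy I have a 50.4 kcal/mol barrier in electronic energy with zero-point energy above the reactant at its lowest located minimum at ωB97M-V/def2-TZVP//B3LYP-D3(BJ)/def2-SVP in the gas phase. Enthalpy comes next, with a 49.9 kcal/mol barrier in enthalpy above the reactant at its lowest located minimum at ωB97M-V/def2-TZVP//B3LYP-D3(BJ)/def2-SVP in the gas phase. The free energy of activation is the gap in free energy between the saddle point and the reactant minimum. The harmonic treatment gives a 50.6 kcal/mol barrier in free energy (harmonic, 1 atm) above the reactant at its lowest located minimum at ωB97M-V/def2-TZVP//B3LYP-D3(BJ)/def2-SVP in the gas phase. Next I treat the low modes, and the calculation has a 50.8 kcal/mol barrier in free energy (low modes after Grimme, 1 atm) above the reactant at its lowest located minimum at ωB97M-V/def2-TZVP//B3LYP-D3(BJ)/def2-SVP in the gas phase. The standard state comes last, with a 50.6 kcal/mol barrier in free energy (harmonic, 1 M) above the reactant at its lowest located minimum at ωB97M-V/def2-TZVP//B3LYP-D3(BJ)/def2-SVP in the gas phase and a 50.8 kcal/mol barrier in free energy (low modes after Grimme, 1 M) above the reactant at its lowest located minimum at ωB97M-V/def2-TZVP//B3LYP-D3(BJ)/def2-SVP in the gas phase. On the geometry's own level, going from electronic energy to free energy (harmonic, 1 M) at B3LYP-D3(BJ)/def2-SVP in the gas phase lowers the barrier, counted from the reactant at its lowest located minimum, by 4.2 kcal/mol.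

Now I keep the geometries and change the level. On the geometries optimised at B3LYP-D3(BJ)/def2-SVP, the saddle point's and those of the minima on both sides, the barrier in electronic energy above the reactant at its lowest located minimum in the gas phase comes to 51.8 kcal/mol at B3LYP-D3(BJ)/def2-SVP, 56.9 kcal/mol at M06-2X/6-31G(d), 51.9 kcal/mol at PBE0-D3(BJ)/def2-TZVP, 56.2 kcal/mol at ωB97X-D/def2-TZVP and 54.8 kcal/mol at ωB97M-V/def2-TZVP. I take the three comparisons in turn. Set against B3LYP-D3(BJ)/def2-SVP, M06-2X/6-31G(d)//B3LYP-D3(BJ)/def2-SVP raises the barrier, counted from the reactant at its lowest located minimum, by 5.1 kcal/mol, both in electronic energy in the gas phase. Next, set against B3LYP-D3(BJ)/def2-SVP, PBE0-D3(BJ)/def2-TZVP//B3LYP-D3(BJ)/def2-SVP moves the barrier, counted from the reactant at its lowest located minimum, by 0.1 kcal/mol, which counts as about the same, both in electronic energy in the gas phase. Then, set against B3LYP-D3(BJ)/def2-SVP, ωB97X-D/def2-TZVP//B3LYP-D3(BJ)/def2-SVP raises the barrier, counted from the reactant at its lowest located minimum, by 4.3 kcal/mol, both in electronic energy in the gas phase.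

Solvent comes last, four continuum models in turn. Going from the gas phase to a conductor-like polarizable continuum model of acetonitrile at B3LYP-D3(BJ)/def2-SVP, in electronic energy, moves the barrier, counted from the reactant at its lowest located minimum, by 0.1 kcal/mol, which counts as about the same. Next, going from the gas phase to the SMD (solvation model based on density) continuum model of acetonitrile at B3LYP-D3(BJ)/def2-SVP, in electronic energy, moves the barrier, counted from the reactant at its lowest located minimum, by 0.1 kcal/mol, which counts as about the same. Then, going from the gas phase to a conductor-like polarizable continuum model of toluene at B3LYP-D3(BJ)/def2-SVP, in electronic energy, moves the barrier, counted from the reactant at its lowest located minimum, by 0.1 kcal/mol, which counts as about the same. Finally, going from the gas phase to the SMD (solvation model based on density) continuum model of toluene at B3LYP-D3(BJ)/def2-SVP, in electronic energy, moves the barrier, counted from the reactant at its lowest located minimum, by 0.3 kcal/mol, which counts as about the same.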